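`C1[CH2:3][CH:4]1[CH2:6][C:1]#[N:8]`

Look at the bonds that have to be made and broken, and you have the whole step in front of you. N8-H3 forms. C3-H3 breaks, and C6-C4 breaks. The reacting atoms close a ring of six at the transition state. The hydrogen H3 crosses from the ring carbon C3 to the nitrogen of the cyano group. Here is the parent case with its labels: `C1[CH2:3][CH:4]1[CH2:6][C:1]#[N:8]>>C1[CH:3]=[CH:4]1.[NH:8]=[C:1]=[CH2:6]`. The starting material `N#CCC1CC1` falls apart into `C1=CC1` and `C=C=N`.

Now make one change. Where does it sit? On C4, the ring carbon that gives up its bond to C6. In the hydrogen member C4 carries a hydrogen; in the hydroxy member, `[N:8]#[C:1][CH2:6][C:4]1(O)C[CH2:3]1`, it carries a hydroxy group, and the ring fragment that leaves is `O[C:4]1=[CH:3]C1`. The group stands on an atom that loses a bond, and C4 is the direct neighbour of C3.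

What is open? How high is the climb in each case? Which of the three bonds responds to the new group, and in which direction? Where does each step end?

A word on conventions: unless something else is named, an energy here is an electronic energy at ωB97M-V/def2-TZVP on geometries from B3LYP-D3(BJ)/def2-SVP in the gas phase, and a barrier is counted from the minimum at the reactant end of the path. For the two climbs the calculation gives a clear statement: going from the hydrogen member to the hydroxy member lowers the barrier in electronic energy above the minimum at the reactant end of the path at ωB97M-V/def2-TZVP//B3LYP-D3(BJ)/def2-SVP in the gas phase by 1.3 kcal/mol, from 89.1 kcal/mol to 87.8 kcal/mol.

Turn to the two transition states and take the bonds one at a time. The hydroxy group stands on C4. The bond from C4 to C6 is where you look to begin with. According to the calculation, C4-C6 at the transition state of the hydroxy member, 2.58 Å, is longer than C6-C4 at the transition state of the hydrogen member, 2.43 Å. Next door is C3, which hands over H3. There the calculation finds that C3-H3 at the transition state of the hydrogen member, 1.61 Å, is longer than that bond at the transition state of the hydroxy member, 1.52 Å. And the receiving end, at nitrogen? The calculation finds that N8-H3 at the transition state of the hydrogen member, 1.15 Å, is shorter than that bond at the transition state of the hydroxy member, 1.20 Å.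

Lengths are one measure; how far has each bond changed? For that you need one definition: by bond order is meant the Wiberg bond order in the IAO basis, at B3LYP-D3(BJ)/def2-SVP. In the calculation, on average the three forming and breaking bonds stand at 74% of their change in bond order at the transition state of the hydrogen member, and C3-H3 and C6-C4 are about equally far along at the transition state of the hydrogen member. With the hydroxy group in place, on average the three forming and breaking bonds stand at 69% of their change in bond order at the transition state of the hydroxy member. On the position along the path, the calculation finds that the transition state is late in both members. How evenly do the bonds change? By the calculation, the synchronicity at the transition state of the hydrogen member, 0.99, is larger than that at the transition state of the hydroxy member, 0.93.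

Where does each step end? The calculation finds that the reaction energy in electronic energy between the minima at the two ends of the path at ωB97M-V/def2-TZVP//B3LYP-D3(BJ)/def2-SVP in the gas phase for the hydrogen member, 73.5 kcal/mol, is higher than that for the hydroxy member, 68.5 kcal/mol.

You have the one change in the structure, the two climbs and the two saddle points side by side. Which distance at the transition state goes with the lower barrier in this pair?

In this pair the lower barrier in electronic energy above the minimum at the reactant end of the path at ωB97M-V/def2-TZVP//B3LYP-D3(BJ)/def2-SVP in the gas phase goes with the shorter C3-H3 distance at the transition state.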